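`C[B:6](c1ccccc1Cl)[CH2:1][C:5]#[N:4]`

Let us start with what stands on the board. Boron, B6, carries three groups: a methyl group, a benzene ring with a chlorine on the carbon next to the one attached to boron, and the methylene carbon C1. C1 in turn carries the cyano group, in which C5 is joined to N4 by a triple bond. The step we want to think through is `C[B:6](c1ccccc1Cl)[CH2:1][C:5]#[N:4]>>C[B:6](c1ccccc1Cl)[N:4]=[C:5]=[CH2:1]`. The step drawn here, read from left to right, is a 1,3 shift of boron from carbon to nitrogen in alpha-boryl nitriles.

Reading across the arrow, B6-C1 breaks and B6-N4 forms. C1-C5 rises to a double bond, and C5-N4 drops from a triple to a double bond. The methyl group and the ring stay on boron on both sides, and the product has boron on nitrogen at one end of a chain whose other end is the methylene carbon.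

How high is the saddle point between these two structures? What does the reaction energy come to? And how far do those numbers differ from level to level?

The saddle point and the minima on both sides were optimised at B3LYP-D3(BJ)/def2-SVP, and every other level here is a single point on those geometries. Energies are given in electronic energy at B3LYP-D3(BJ)/def2-SVP in the gas phase and a barrier is counted from the reactant at its lowest located minimum, unless something else is named. We begin with the level of the geometries, where the calculation gives a barrier of 25.6 kcal/mol above the reactant at its lowest located minimum, in electronic energy at B3LYP-D3(BJ)/def2-SVP in the gas phase. Across the whole step we write down a reaction energy that comes to -6.2 kcal/mol between the reactant and the product, each at its lowest located minimum, in electronic energy at B3LYP-D3(BJ)/def2-SVP in the gas phase.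

Now we change the basis set alone and keep everything else. The saddle point stands at a barrier of 27.4 kcal/mol above the reactant at its lowest located minimum, in electronic energy at B3LYP-D3(BJ)/def2-TZVP//B3LYP-D3(BJ)/def2-SVP in the gas phase. For the two minima we have a reaction energy that comes to -3.9 kcal/mol between the reactant and the product, each at its lowest located minimum, in electronic energy at B3LYP-D3(BJ)/def2-TZVP//B3LYP-D3(BJ)/def2-SVP in the gas phase. In electronic energy in the gas phase, the change from B3LYP-D3(BJ)/def2-SVP to B3LYP-D3(BJ)/def2-TZVP//B3LYP-D3(BJ)/def2-SVP raises the barrier, counted from the reactant at its lowest located minimum, by 1.8 kcal/mol.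

Back on the original basis set, we change only the density functional. Here the saddle point comes out at a barrier of 22.4 kcal/mol above the reactant at its lowest located minimum, in electronic energy at PBE0-D3(BJ)/def2-SVP//B3LYP-D3(BJ)/def2-SVP in the gas phase. The two ends of the step give a reaction energy that comes to -5.3 kcal/mol between the reactant and the product, each at its lowest located minimum, in electronic energy at PBE0-D3(BJ)/def2-SVP//B3LYP-D3(BJ)/def2-SVP in the gas phase. In electronic energy in the gas phase, the change from B3LYP-D3(BJ)/def2-SVP to PBE0-D3(BJ)/def2-SVP//B3LYP-D3(BJ)/def2-SVP lowers the barrier, counted from the reactant at its lowest located minimum, by 3.2 kcal/mol.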